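`C[N+:7]([B-:1](F)(F)[CH2:8][C:9](c1cccc(F)c1)=[CH2:5])=[CH2:2]`

Notes to self, on a ring of six reacting atoms: C2, N7, B1, C8, C9 and C5, here in the 3-fluorophenyl member: `C[N+:7]([B-:1](F)(F)[CH2:8][C:9](c1cccc(F)c1)=[CH2:5])=[CH2:2]>>C[N:7]([B:1](F)F)[CH2:2][CH2:5][C:9](c1cccc(F)c1)=[CH2:8]`. Read it round the ring. C2 is the methylene end of the carbon-nitrogen double bond. N7 carries the positive formal charge and is bonded to B1. B1 carries the negative formal charge, two fluorines and C8. C8 is bonded to C9, and C9 is doubly bonded to the methylene end C5.

In the reaction, C5-C2 forms and C8-B1 breaks, in the same step. As drawn, C9-C8 gains double-bond character, C5-C9 drops to a single bond and N7-C2 drops to a single bond. N7 and B1 carry no formal charge in the drawn product. The twelve members share these changes.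

What differs is the group on C9. C9 is a ring atom, and the group stands on it outside the ring. Two members carry an open-chain carbon group: methyl, `[CH2:5]=[C:9](C)[CH2:8][B-:1](F)(F)[N+:7](=[CH2:2])C`, and trifluoromethyl, `[CH2:5]=[C:9]([CH2:8][B-:1](F)(F)[N+:7](=[CH2:2])C)C(F)(F)F`. The other ten carry a ring on C9. In the 3-furyl member, `C=C(C[B-](F)(F)[N+](=C)C)c1ccoc1`, it is a five-membered ring with an oxygen in it. The remaining nine have a six-membered carbon ring, and phenyl, `C=C(C[B-](F)(F)[N+](=C)C)c1ccccc1`, carries nothing further on it.

The other eight sort by where the extra group sits, counted from the ring carbon bonded to C9. Right beside that carbon: 2-fluorophenyl and 2-chlorophenyl. Two carbons away: 3-fluorophenyl, 3-cyanophenyl and 3,5-difluorophenyl, the last with a fluorine on each side. Three carbons away: 4-fluorophenyl, 4-chlorophenyl and 4-bromophenyl.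

Open questions: how high is the climb for each of these groups, and which other quantity changes along with it?

Energies are given in electronic energy at ωB97M-V/def2-TZVP//B3LYP-D3(BJ)/def2-SVP in the gas phase and a barrier is counted from the reactant at its lowest located minimum, unless something else is named. Each member's transition state is a boat; the chair paths are not compared here.

Take the pair with the halogen right beside the attachment carbon. In the calculation, the barrier in electronic energy above the reactant at its lowest located minimum at ωB97M-V/def2-TZVP//B3LYP-D3(BJ)/def2-SVP in the gas phase for the 2-chlorophenyl member, 19.6 kcal/mol, is higher than that for the 2-fluorophenyl member, 16.9 kcal/mol.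

Now the places two carbons away, starting from the bare ring. Here the barrier in electronic energy above the reactant at its lowest located minimum at ωB97M-V/def2-TZVP//B3LYP-D3(BJ)/def2-SVP in the gas phase for the phenyl member, 16.3 kcal/mol, is lower than that for the 3,5-difluorophenyl member, 17.5 kcal/mol. With one fluorine in that place, the computed value is a barrier for the 3-fluorophenyl member of 17.1 kcal/mol in electronic energy above the reactant at its lowest located minimum at ωB97M-V/def2-TZVP//B3LYP-D3(BJ)/def2-SVP in the gas phase. For the cyano group in that place, set beside the five-membered ring, the barrier in electronic energy above the reactant at its lowest located minimum at ωB97M-V/def2-TZVP//B3LYP-D3(BJ)/def2-SVP in the gas phase for the 3-cyanophenyl member, 18.0 kcal/mol, is higher than that for the 3-furyl member, 16.1 kcal/mol.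

Three carbons away, fluorine and bromine can be set side by side: the barrier in electronic energy above the reactant at its lowest located minimum at ωB97M-V/def2-TZVP//B3LYP-D3(BJ)/def2-SVP in the gas phase for the 4-fluorophenyl member, 16.1 kcal/mol, and that for the 4-bromophenyl member, 16.6 kcal/mol, are about the same. Chlorine in that place goes next to the methyl group, and the barrier in electronic energy above the reactant at its lowest located minimum at ωB97M-V/def2-TZVP//B3LYP-D3(BJ)/def2-SVP in the gas phase for the methyl member, 16.0 kcal/mol, and that for the 4-chlorophenyl member, 16.5 kcal/mol, are about the same.

That leaves trifluoromethyl, and the highest barrier in electronic energy above the reactant at its lowest located minimum at ωB97M-V/def2-TZVP//B3LYP-D3(BJ)/def2-SVP in the gas phase in the series is 21.1 kcal/mol, for the trifluoromethyl member. The twelve members cover a range of 5.1 kcal/mol between the lowest and the highest value of the barrier in electronic energy above the reactant at its lowest located minimum at ωB97M-V/def2-TZVP//B3LYP-D3(BJ)/def2-SVP in the gas phase in the series.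

Now the other quantities, one at a time. Does the reaction energy change along with the barrier?

In rising order of the reaction energy in electronic energy between the reactant and the product, each at its lowest located minimum at ωB97M-V/def2-TZVP//B3LYP-D3(BJ)/def2-SVP in the gas phase: the 2-chlorophenyl member, -24.5 kcal/mol, and the 2-fluorophenyl member, -24.3 kcal/mol, and the 4-bromophenyl member, -24.3 kcal/mol, and the 4-chlorophenyl member, -24.3 kcal/mol, and the 4-fluorophenyl member, -24.3 kcal/mol, and the methyl member, -24.3 kcal/mol, and the phenyl member, -24.3 kcal/mol, and the 3,5-difluorophenyl member, -24.2 kcal/mol, and the 3-fluorophenyl member, -24.2 kcal/mol, and the 3-cyanophenyl member, -23.8 kcal/mol, and the 3-furyl member, -23.5 kcal/mol, about the same; the trifluoromethyl member, -21.9 kcal/mol.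

Next come the bonds themselves. By bond order is meant the Wiberg bond order in the IAO basis, by charge the IAO charge, at B3LYP-D3(BJ)/def2-SVP.

How evenly do C5-C2 and C8-B1 change at the transition state? The trifluoromethyl member has a synchronicity of 0.96 at the transition state of the trifluoromethyl member, and the ring with the oxygen has a synchronicity of 0.81 at the transition state of the 3-furyl member. The pair with the halogen beside the attachment carbon stands at a synchronicity of 0.86 at the transition state of the 2-fluorophenyl member and a synchronicity of 0.84 at the transition state of the 2-chlorophenyl member. For the trifluoromethyl member there is also a direct statement on the two bonds: C8-B1 and C5-C2 are about equally far along at the transition state of the trifluoromethyl member.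

How far have the bonds come, taken as a mean? For that same halogen pair, on average the two forming and breaking bonds stand at 41% of their change in bond order at the transition state of the 2-fluorophenyl member, and on average the two forming and breaking bonds stand at 39% of their change in bond order at the transition state of the 2-chlorophenyl member. Placed on the path, the transition state of the 2-fluorophenyl member is central, while the transition state of the 2-chlorophenyl member is early. The open-chain pair gets the same question: on average the two forming and breaking bonds stand at 39% of their change in bond order at the transition state of the methyl member, and on average the two forming and breaking bonds stand at 42% of their change in bond order at the transition state of the trifluoromethyl member. For these two, the transition state of the methyl member is early, while the transition state of the trifluoromethyl member is central.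

Then the charges, with the members as the contrast. What does B1 carry, the atom that gives up C8? The calculation has 0.62 e on B1 at the transition state of the trifluoromethyl member, 0.60 e on B1 at the transition state of the methyl member and 0.60 e on B1 at the transition state of the phenyl member. And C5, the carbon taking up the new bond, in the halogen pair? Here the calculation has -0.31 e on C5 at the transition state of the 2-fluorophenyl member and -0.33 e on C5 at the transition state of the 2-chlorophenyl member.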